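`FC(F)(F)[C:2]#[N+:5][O-:3].COC[CH:9]=[CH2:8]`

Two bonds have to be made, C2-C8 and O3-C9, and none of the drawn bonds breaks outright: `FC(F)(F)[C:2]#[N+:5][O-:3].COC[CH:9]=[CH2:8]>>COC[C@@H:9]1[O:3][N:5]=[C:2](C(F)(F)F)[CH2:8]1`. As drawn, from left to right, this step is a 1,3-dipolar cycloaddition of a nitrile oxide to an alkene.

In the nitrile oxide, C2 bears the trifluoromethyl group and is triple-bonded to N5. N5 carries the formal plus charge, and O3, bonded to N5, carries the formal minus charge. The alkene is allyl methyl ether: C8 is its methylene end, and C9 bears one hydrogen and the methoxymethyl group. C2-C8 forms between the nitrile oxide carbon and the methylene end, and O3-C9 forms between the oxygen and the substituted alkene carbon. C8-C9 drops to a single bond, and C2-N5 drops to a double bond. The product is a neutral isoxazoline, a five-membered ring running C9, O3, N5, C2, C8, with a double bond between C2 and N5 and no formal charges. C9 is a stereocentre in the product, drawn as one enantiomer.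

The geometries are those optimised in the gas phase, and a solvent model enters by single-point energies on them; each barrier stands above the separated molecules; one level serves throughout, B3LYP-D3(BJ)/def2-SVP, and the energies are electronic. This step's barrier stands at 6.2 kcal/mol in the gas phase and at 6.7 kcal/mol in a conductor-like polarizable continuum model of toluene: the change of medium shifts the barrier by +0.5 kcal/mol. Across the 1,540 steps counted in this class, the shift of the barrier has +0.9 kcal/mol as its median and +0.5 kcal/mol to +1.5 kcal/mol as the span of eight in ten; this step belongs to those counted and lies at the lower edge of that span. Where a further step of this class comes in, to get the barrier in the conductor-like model of toluene, add 0.9 kcal/mol to the one in the gas phase, the margin being 0.6 kcal/mol (so far does the span reach from its median); the margin is on the shift alone, not on how true the continuum model is; at 0.6 kcal/mol the margin is over half of the median's 0.9 kcal/mol: the rule says which way the barrier shifts rather than how far. On the present step 6.2 kcal/mol plus 0.9 kcal/mol comes out at 7.1 kcal/mol, while the conductor-like model of toluene gives 6.7 kcal/mol, and that leaves 0.4 kcal/mol, inside the margin; the barrier in the gas phase, left as it is, lies 0.5 kcal/mol from the value computed in the conductor-like model of toluene.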